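`C[C:6](C)=[O+:9][O-:5].Fc1cccc(C[SH:7])c1`

C6-S7 and O5-H7 have to be made and S7-H7 has to be broken in this reaction: `C[C:6](C)=[O+:9][O-:5].Fc1cccc(C[SH:7])c1>>C[C:6](C)([O:9][OH:5])[S:7]Cc1cccc(F)c1`. The step drawn here, read from left to right, is an addition of the S-H bond of a single thiol molecule across a carbonyl oxide, computed in the gas phase.

What stands on the left? One molecule is the carbonyl oxide, a chain of three heavy atoms, C6, O9 and O5, drawn with a double bond between C6 and O9, a formal positive charge on O9 and a formal negative charge on O5. The other is the thiol: S7 bears H7 and a methylene group, and that methylene joins it to a benzene ring with a fluorine atom in the meta position. What does the right side hold? A single molecule, with no formal charge on any atom. Which end of the carbonyl oxide takes which atom? At the carbon end, C6, the carbon with the two methyl groups, C6-S7 forms, and S7 now links C6 to the methylene of the fluorinated benzyl group. At the far end, S7-H7 breaks and H7 is bound to the terminal oxygen through the new O5-H7 bond. C6-O9 drops to a single bond, and O9, O5 and H7 make up a hydroperoxy group on C6.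

Everything here is at B3LYP-D3(BJ)/def2-SVP in the gas phase, the geometries and harmonic frequencies too; a reaction energy here is the product side's energy less the reactant side's, taken between the separate, relaxed molecules of the two sides; the class is one in which two molecules become one; ideal gases, 1 atm for each species, 298.15 K: so the free energies are defined; the entropy term is the step's change of entropy times minus the temperature, and entropy that is lost gives that term a plus sign. A correction of +17.4 kcal/mol leads from this step's reaction energy of -42.0 kcal/mol in electronic energy to -24.6 kcal/mol in free energy. +13.7 kcal/mol is the entropy term by itself: two freely moving molecules have become one, which trades translation and rotation for vibration; beside the entropy term stands +3.7 kcal/mol of zero-point energy and thermal enthalpy. Taking every class together, over 30,148 computed steps in which two molecules become one, none larger than 28 non-hydrogen atoms, +18.1 kcal/mol is the median correction, and from +16.0 kcal/mol to +19.8 kcal/mol lie four in five; so the rule by the count of molecules reads, for a step of no known class: its electronic reaction energy plus 18.1 kcal/mol, with 2.1 kcal/mol as the margin. That margin comes from the classes counted, most of them cycloadditions, and does not hold for every class: many steps that join two molecules add only about 15 kcal/mol. +17.8 kcal/mol is the median correction of 92 counted steps of this one class; four in five of them lie from +17.0 kcal/mol to +19.1 kcal/mol; the step told here stands inside that range. The class's rule gives a further step's reaction energy in free energy as its electronic reaction energy plus 17.8 kcal/mol, and its margin is 1.3 kcal/mol, that range's farthest reach from its median, which covers at least four in five of the counted steps; such a margin covers the correction alone and says nothing of how accurate either reaction energy is. For this step the count of molecules alone leads to -23.9 kcal/mol, the calculation to -24.6 kcal/mol: a gap of 0.7 kcal/mol, inside the count's margin of 2.1 kcal/mol. By the class's median, -42.0 kcal/mol plus 17.8 kcal/mol, the estimate for this step is -24.2 kcal/mol: a gap of 0.4 kcal/mol to the computed -24.6 kcal/mol, inside the class's margin of 1.3 kcal/mol; of the two the class's rule lands nearer.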